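The first thing the forecaster thought of was the charges in `c1(Cl)cc(cc(c1)N1C(N(Cc2c3c(cc(Cl)cc3[nH]c2[C@@]([NH2+:8]CCC)([O-:6])OCC(F)(F)F)Cl)CC1=O)=O)Cl.[nH:10]1[c:7](cccc1)=[O:5]>>FC(F)(CO[C@]([NH:8]CCC)([OH:6])c1[nH]c2c(c1CN1C(=O)N(C(=O)C1)c1cc(Cl)cc(Cl)c1)c(cc(c2)Cl)Cl)F.[c:7]1([n:10]cccc1)[OH:5]`.

In kind, the step is a proton relay by way of 2-pyridone that turns a zwitterionic tetrahedral adduct into the neutral one.

What do the structures show? N8 carries H8 and a positive charge, and O6 bears a negative charge on the tetrahedral carbon. The pyridone holds H10 on N10, and O5 sits on C7. Two bonds form, O6-H10 and H8-O5, and two break, N8-H8 and N10-H10.

How hard should this be? The forecaster reasoned that in the gas phase a zwitterion with adjacent ammonium and alkoxide centres should be very high in energy. It reasoned that neutralising it should be strongly downhill. The forecaster thought that the alkoxide should pull H10 readily and that O5 should grow more basic as N10 gave up its proton. It pictured the two transfers as reinforcing each other in one concerted motion. It expected the barrier to come mainly from the ring geometry and from bringing both protons into position, with no intrinsic difficulty behind it.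

Where should the protons sit at the saddle point? The forecaster judged the alkoxide to be the strongest driving force. H10 should therefore sit largely on O6. H8 should sit closer to N8 than to O5. The N8-H8 bond should be clearly stretched beyond its usual length.

How large is the barrier?

Both energies and geometries come from OrbMol v2, a neural network potential. Barriers start from the minimum at the start of the path, in gas-phase electronic energy; at the reactant end the molecules form one complex.

The computation shows a 4.9 kcal/mol barrier. The blind guess of 3.0 kcal/mol for the barrier lies 1.9 kcal/mol under the calculated value. The barrier starts from one conformer and arrangement of the partners, and a lower one may exist.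

What does the step yield as a whole? The energies of the two sides differ by a -1.8 kcal/mol reaction energy from the first minimum to the last, the products staying together as one complex. At this level and between these minima, the step is less downhill than the forecaster expected.

Now the proton H10. The new bond on O6 shows O6-H10 measuring 1.00 Å at the product end of the path against an O6-H10 distance of 1.50 Å at the saddle. The forecast of 1.10 Å for O6-H10 is 0.40 Å shorter than the calculated value.

On the pyridone nitrogen, the optimised structures have N10-H10 measuring 1.04 Å at the path's reactant end against an N10-H10 distance of 1.08 Å at the saddle point.

The other new bond sits on O5, with H8-O5 of length 0.99 Å in the path's last minimum against an H8-O5 distance of 1.17 Å at the saddle point. H8-O5 at the saddle, 1.17 Å, is shorter than O6-H10, 1.50 Å.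

How far has each bond changed at the transition state? The Wiberg bond orders are those of GFN2-xTB. The two new bonds carry a bond order of 0.17 for O6-H10 at the saddle and a bond order of 0.49 for H8-O5. The two bonds to nitrogen carry a bond order of 0.38 for N8-H8 and a bond order of 0.72 for N10-H10. The carbon-oxygen bond of the pyridone stands at a bond order of 1.31 for O5-C7.

One bond remains, the one that joins N8 to H8. Its two computed values are an N8-H8 distance of 1.05 Å at the path's start and an N8-H8 distance of 1.34 Å at the saddle point. The guess of 1.18 Å for N8-H8 is 0.16 Å shorter than the calculated value. The forecast that H8 would sit closer to N8 than to O5 at the saddle did not hold. The potential imitates ωB97M-V with def2-TZVPD. To match DFT on like steps, the energy of the saddle point was lowered by three tenths of a kcal/mol. Zero-point energy is not part of the electronic energies, while a hydrogen moves in this step.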